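How far does the barrier of the step `FC(F)(F)[C:1]([O:4][C@@H:5](c1ccc(Cl)cc1)[CH:7]=[CH2:3])=[NH:9]>>FC(F)(F)[C:1](=[O:4])[NH:9][CH2:3]/[CH:7]=[CH:5]\c1ccc(Cl)cc1` differ from level to level when every level uses the geometries of a single optimisation?

The ring of atoms in which the bonds change runs N9, C1, O4, C5, C7, C3 and back to N9: at the saddle point these six reacting atoms lie in a chair. C1 carries the trifluoromethyl group, and C5 carries the chlorophenyl ring. Reading the two sides of the drawing, N9-C3 forms and O4-C5 breaks. C1-O4 rises to a double bond, and N9-C1 drops to a single bond. C5-C7 rises to a double bond, and C7-C3 drops to a single bond. The step drawn here, read from left to right, is a [3,3]-sigmatropic rearrangement of an allylic imidate to an amide (the Overman type).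

The saddle point and the minima on both sides were optimised at B3LYP-D3(BJ)/def2-SVP, and every other level is a single point on those geometries. That leaves four other levels and three open questions. What does going to each of them do to the barrier? How high is the barrier at each level? And what reaction energy belongs to each?

Unless the sentence names something else, read every energy as electronic energy at B3LYP-D3(BJ)/def2-SVP in the gas phase and every barrier as measured from the reactant at its lowest located minimum.

The shifts come before the barriers. The first of the other levels carries the same basis set, and in electronic energy in the gas phase, the change from B3LYP-D3(BJ)/def2-SVP to B3LYP/def2-SVP//B3LYP-D3(BJ)/def2-SVP raises the barrier, counted from the reactant at its lowest located minimum, by 4.6 kcal/mol. For the next level the basis set alone is changed, and in electronic energy in the gas phase, the change from B3LYP-D3(BJ)/def2-SVP to B3LYP-D3(BJ)/6-31G(d)//B3LYP-D3(BJ)/def2-SVP lowers the barrier, counted from the reactant at its lowest located minimum, by 1.7 kcal/mol. Then another functional comes in on the original basis set, and in electronic energy in the gas phase, the change from B3LYP-D3(BJ)/def2-SVP to PBE0-D3(BJ)/def2-SVP//B3LYP-D3(BJ)/def2-SVP raises the barrier, counted from the reactant at its lowest located minimum, by 4.6 kcal/mol. The last level differs in both functional and basis set, and in electronic energy in the gas phase, the change from B3LYP-D3(BJ)/def2-SVP to M06-2X/def2-TZVP//B3LYP-D3(BJ)/def2-SVP raises the barrier, counted from the reactant at its lowest located minimum, by 8.3 kcal/mol.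

The barriers themselves stand in the same order of levels. The reference point for the step is a barrier that comes to 29.1 kcal/mol in electronic energy above the reactant at its lowest located minimum at B3LYP-D3(BJ)/def2-SVP in the gas phase. Beside it the calculation places a barrier that comes to 33.7 kcal/mol in electronic energy above the reactant at its lowest located minimum at B3LYP/def2-SVP//B3LYP-D3(BJ)/def2-SVP in the gas phase. With the basis set changed, the saddle point lies at a barrier that comes to 27.4 kcal/mol in electronic energy above the reactant at its lowest located minimum at B3LYP-D3(BJ)/6-31G(d)//B3LYP-D3(BJ)/def2-SVP in the gas phase. The level with the other functional on the original basis set has a barrier that comes to 33.7 kcal/mol in electronic energy above the reactant at its lowest located minimum at PBE0-D3(BJ)/def2-SVP//B3LYP-D3(BJ)/def2-SVP in the gas phase. The last level in the row has a barrier that comes to 37.4 kcal/mol in electronic energy above the reactant at its lowest located minimum at M06-2X/def2-TZVP//B3LYP-D3(BJ)/def2-SVP in the gas phase.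

Now the reaction energies, in the same order of levels. Where does the amide product lie against the imidate at each of them? The reference point is a -21.2 kcal/mol reaction energy in electronic energy between the reactant and the product, each at its lowest located minimum at B3LYP-D3(BJ)/def2-SVP in the gas phase. Next stands a -17.8 kcal/mol reaction energy in electronic energy between the reactant and the product, each at its lowest located minimum at B3LYP/def2-SVP//B3LYP-D3(BJ)/def2-SVP in the gas phase. With the basis set changed, the step has a -19.9 kcal/mol reaction energy in electronic energy between the reactant and the product, each at its lowest located minimum at B3LYP-D3(BJ)/6-31G(d)//B3LYP-D3(BJ)/def2-SVP in the gas phase. The other functional on the original basis set comes with a -22.2 kcal/mol reaction energy in electronic energy between the reactant and the product, each at its lowest located minimum at PBE0-D3(BJ)/def2-SVP//B3LYP-D3(BJ)/def2-SVP in the gas phase. The row closes with a -16.9 kcal/mol reaction energy in electronic energy between the reactant and the product, each at its lowest located minimum at M06-2X/def2-TZVP//B3LYP-D3(BJ)/def2-SVP in the gas phase.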